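Start with the drawing, `C[N:1]=[N+:6]=[N-:2].CC(C)[C:4]1=[CH:8]CCC1>>CC(C)[C@@:4]12CCC[C@@H:8]1[N:1](C)[N:6]=[N:2]2`: a methyl group sits on N1, an isopropyl group sits on C4, and C8 carries a single hydrogen. C4 and C8 are the two alkene carbons of a five-membered ring, and N6 stands in the middle of the three-nitrogen chain, between N1 and N2. As drawn, from left to right, this step is a 1,3-dipolar cycloaddition of an azide to an alkene. Partner A is `C[N:1]=[N+:6]=[N-:2]`, which bears N1, N2 and N6, and partner B is `CC(C)[C:4]1=[CH:8]CCC1`, which bears C4 and C8.

Two bonds form, N1-C8 and N2-C4, so the three nitrogens and the two alkene carbons close a new five-membered ring. In the same step C8-C4 drops to a single bond, and so does N1-N6. Do the two new bonds form evenly?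

The forecaster reasoned that the substituted C4 could carry a partial positive charge as the alkene opens, and that N2-C4 would therefore lag behind N1-C8. N1-C8 should be the shorter and further developed contact at the saddle point, with N2-C4 appreciably longer. For the height of the climb, the forecaster argued that partner A would have to bend and partner B would have to pyramidalize. The forecaster thought the isopropyl group would help a little through the frontier orbital energy of the alkene, and that the same group would offset part of that gain at C4.

Now the geometry. The optimised transition state has 2.19 Å for N1-C8 and 2.21 Å for N2-C4 at the transition state. The forecast of 2.15 Å for N1-C8 is 0.04 Å shorter than the calculated value and counts as a hit. The forecast of 2.36 Å for N2-C4 is 0.15 Å longer than the calculated value and counts as a hit.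

Bond orders are Wiberg bond orders in the IAO basis and charges are IAO charges, at B3LYP-D3(BJ)/def2-SVP. How far have the new bonds come at this point? The saddle point carries N1-C8 with a bond order of 0.30 at the transition state and N2-C4 with a bond order of 0.32. The bonds of the starting molecules stand at N1-N6 with a bond order of 1.43, C8-C4 with a bond order of 1.51 and N6-N2 with a bond order of 2.08. On average the two forming bonds stand at 32% of their change in bond order, and the saddle point is early. Along the path N2-C4 and N1-C8 change together, and the path runs in one stage. The blind forecast that N1-C8 would be further along than N2-C4 at the transition state stays open: the calculation does not settle it.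

Which partner gives electrons? Partner B has given up 0.08 e of charge at the transition state, and partner A has taken up 0.08 e of charge at the transition state. The frontier orbitals point the same way: the gap from the HOMO of partner B to the LUMO of partner A at B3LYP-D3(BJ)/def2-SVP, 5.5 eV, is smaller than the gap from the HOMO of partner A to the LUMO of partner B at B3LYP-D3(BJ)/def2-SVP, 7.7 eV.

How high is the climb? The level is ωB97M-V/def2-TZVP//B3LYP-D3(BJ)/def2-SVP in the gas phase, the energies are given in electronic energy and a barrier is counted from the separated molecules, unless something else is named. The calculation puts the step at a barrier of 19.8 kcal/mol in electronic energy above the separated molecules at ωB97M-V/def2-TZVP//B3LYP-D3(BJ)/def2-SVP in the gas phase. The blind forecast of 22.0 kcal/mol for the barrier in electronic energy above the separated molecules at ωB97M-V/def2-TZVP//B3LYP-D3(BJ)/def2-SVP in the gas phase lies 2.2 kcal/mol over the calculated value.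

What does it cost to bend each partner into shape? The electronic distortion energy of partner A at B3LYP-D3(BJ)/def2-SVP in the gas phase, 20.8 kcal/mol, is larger than that of partner B, 8.5 kcal/mol. The 20.8 kcal/mol of electronic energy to distort partner A, the 8.5 kcal/mol of electronic energy to distort partner B and the electronic interaction energy of -16.0 kcal/mol between them add up to the barrier of 13.3 kcal/mol in electronic energy above the separated molecules at B3LYP-D3(BJ)/def2-SVP in the gas phase.

Where does the step end, once the new ring is closed? The product side comes with a reaction energy of -35.5 kcal/mol in electronic energy between the separate, relaxed molecules of the two sides at ωB97M-V/def2-TZVP//B3LYP-D3(BJ)/def2-SVP in the gas phase.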